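`CO[C:2](OC)=[C:9]=O.C[C:5]#[CH:6]>>CO[C:2]1(OC)[C:9](=O)[C:5](C)=[CH:6]1`

`COC[C:2](COC)=[C:9]=O.C[C:5]#[CH:6]>>COC[C:2]1(COC)[C:9](=O)[C:5](C)=[CH:6]1`

The pair shown is made of two reactions of a single class: from left to right as drawn, a [2+2] cycloaddition of a ketene with an alkyne to a cyclobutenone each time.

Same in both: the methoxy member and the methoxymethyl member each have one ketene and one alkyne on the left-hand side, and the alkyne is the same molecule, with its methyl group on C5 and its hydrogen on C6. In each ketene, C2 is double-bonded to C9. The right-hand side of each reaction is a single molecule, a cyclobutenone. Its ring atoms are C2, C9, C5 and C6, in that order. The right-hand side has two bonds that the left-hand side lacks: C2-C6 and C9-C5. No pair of atoms bonded on the left-hand side is left unbonded on the right-hand side. C2-C9 drops to a single bond, and C5-C6, triple on the left-hand side, is a double bond on the right-hand side. Now the one change between the members. In the methoxy member, C2 bears two methoxy groups, each attached through its oxygen. In the methoxymethyl member, C2 bears two methoxymethyl groups, each attached through a methylene carbon that carries the oxygen. On both sides of each reaction these groups sit on C2 itself, an atom whose bonds change.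

Both reaction energies are defined alike: the difference between the separate, relaxed molecules of the two sides, with the left-hand side subtracted; lower means more negative or less positive, and a lower member is named only where the two differ by more than 1.0 kcal/mol; the structures of reactants and products were optimised once, at B3LYP-D3(BJ)/def2-SVP, and both levels use them; only the level changes; the reaction energies stay electronic and in the gas phase.

The reaction energies at B3LYP/def2-SVP are -54.1 kcal/mol (the methoxy member) and -37.7 kcal/mol (the methoxymethyl member); the two differ by 16.4 kcal/mol, with the methoxy member the lower.

Taken at B3LYP-D3(BJ)/def2-SVP, the reaction energy is -59.7 kcal/mol in the methoxy member's case and -43.4 kcal/mol in the methoxymethyl member's; the difference comes to 16.3 kcal/mol, and the lower value belongs to the methoxy member.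

Subtracting the methoxy member's reaction energy from the methoxymethyl member's gives the energy of a formal exchange: the methoxymethyl member's reaction forwards, the methoxy member's backwards.

Between B3LYP/def2-SVP and B3LYP-D3(BJ)/def2-SVP the shifts in reaction energy are -5.6 kcal/mol for the methoxy member, -5.7 kcal/mol for the methoxymethyl member; the difference between the two changes by 0.1 kcal/mol, from +16.4 kcal/mol to +16.3 kcal/mol.

From 55 reactions of this class 63 pairs were formed and counted: 0.8 kcal/mol is the median size of a difference's change, 5.4 kcal/mol that of a reaction energy's shift; in eight pairs out of ten the change is 1.4 kcal/mol or less; 57 pairs can be ranked at B3LYP/def2-SVP, and at B3LYP-D3(BJ)/def2-SVP the ranking is unchanged in 53, reversed in none and lost, as too close, in 4; this pair is part of that count.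

For a pair of the class that was not counted, the difference at B3LYP-D3(BJ)/def2-SVP can be put equal to the one at B3LYP/def2-SVP, a rule that is off by 1.4 kcal/mol or less eight times out of ten; of the 57 ranked pairs the ranking survives in 53; one reaction energy alone shifts by 5.4 kcal/mol in the median, at least double the 0.8 kcal/mol of a difference; agreement between the two settings is counted; the accuracy of either level is a separate matter.

The rule, applied to this pair, misses by 0.1 kcal/mol, within the 1.4 kcal/mol allowed; the ranking is the same both times: the methoxy member lies lower at B3LYP/def2-SVP and at B3LYP-D3(BJ)/def2-SVP.

How often such an estimate holds was counted on some computed cases of the class; for further cases it may hold less often.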